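Let us start with what stands on the board: `CC(C)Cc1ccc[n:5][c:4]1[N:9]=[N+:1]=[N-:2]>>CC(C)Cc1ccc[n:5]2[c:4]1[n:9][n:1][n:2]2`. The six-membered ring on the left is a pyridine. Its ring nitrogen is N5, and bonded directly to N5 is C4, the ring carbon that carries the azide group through N9. The other neighbour of C4 in the ring is a carbon that bears an isobutyl group, attached through its methylene carbon. The remaining three ring carbons each carry a hydrogen. So C4 has a ring nitrogen on one side and an alkyl-bearing carbon on the other.

Now the azide group itself. Its three nitrogens run N9, N1, N2, drawn with two double bonds, a plus on N1 and a minus on N2. N2 is the open end of the chain, and on the left it has no bond to N5. N5 has just its two ring neighbours there.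

On the right the drawing has changed. N2 is now bonded to N5, and neither the plus nor the minus is drawn any more. The product as drawn has a five-membered ring fused to the six-membered ring. The atoms of the new ring are N5, C4, N9, N1 and N2. One bond forms, N5-N2, and no bond breaks. C4-N9, N9-N1 and N1-N2 are also drawn differently on the two sides.

As drawn, from left to right, this step is an azide-tetrazole ring closure.

What is open? How high is the barrier on the way from the left side to the right side? Where along the path does the transition state lie? In how many stages do the bonds change? And how do the two ends of the path compare in energy?

We need two conventions before we go on. Barriers are counted from the minimum at the reactant end of the path; unless something else is named they are given in electronic energy, in the gas phase, at B3LYP-D3(BJ)/def2-SVP. Also, the bond orders are of Wiberg's kind, in the IAO basis and the charges are IAO charges.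

Now we walk along the path, and the pair of atoms to watch is N5 and N2, the two ends of the new bond. 3% into the stretch of the path in which the bonds change, the electronic energy at B3LYP-D3(BJ)/def2-SVP in the gas phase stands at 13.4 kcal/mol above the minimum at the reactant end of the path; N5-N2 is 2.45 Å long (bond order 0.09).

Next we look for the saddle point and for the same two nitrogens there. The transition state comes at 46% of the stretch of the path in which the bonds change. 46% into the stretch of the path in which the bonds change, the electronic energy at B3LYP-D3(BJ)/def2-SVP in the gas phase stands at 19.6 kcal/mol above the minimum at the reactant end of the path; N5-N2 is 2.00 Å long (bond order 0.43). Judged by how far the bond changes have come, the transition state is early.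

How high is that saddle point? The calculation finds a barrier in electronic energy above the minimum at the reactant end of the path at B3LYP-D3(BJ)/def2-SVP in the gas phase that comes to 19.6 kcal/mol. Beside it stands a barrier in electronic energy above the minimum at the reactant end of the path at ωB97M-V/def2-TZVP//B3LYP-D3(BJ)/def2-SVP in the gas phase that comes to 19.4 kcal/mol.

At what point has the new bond gone half of the way? N5-N2 reaches half of its change at 60% of the stretch of the path in which the bonds change.

And how many stages are there? Along the path the bonds change in one stage.

Then we move on to the other side of the saddle point, with the same two nitrogens in view. 75% into the stretch of the path in which the bonds change, the electronic energy at B3LYP-D3(BJ)/def2-SVP in the gas phase stands at 14.6 kcal/mol above the minimum at the reactant end of the path; N5-N2 is 1.69 Å long (bond order 0.80). At 75% of that stretch the path is not yet at its end: the energy there lies 14.8 kcal/mol above the minimum at the product end of the path. The path closes with a reaction energy of -0.2 kcal/mol in electronic energy between the minima at the two ends of the path at B3LYP-D3(BJ)/def2-SVP in the gas phase.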